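What could the forecaster see? Only the two reactants, `O[CH:8]=[O:2]` and `C=[N:6][CH:5]=C`, the product `C=[N:6][C@H:8](O)[O:2][CH:5]=C`, and the list of bonds that change. It saw nothing from the calculation itself.

What do the drawn structures say? C8 bears a hydroxyl group and is double-bonded to O2. N6 is bonded to C5, which belongs to a vinyl group, and N6 also holds a double bond to a methylene carbon. Between reactants and product, C8-N6 forms, O2-C5 forms, and C5-N6 breaks. The double bond C8-O2 drops to a single bond. The four atoms C8, O2, C5 and N6 make up a ring of four at the transition state.

How high did the forecaster put the barrier? The forecaster reasoned that a ring of four atoms would give poor orbital overlap. It reasoned that the strong bond between carbon and nitrogen should be largely broken before the new bond to oxygen could compensate. The forecaster judged that the nucleophilic nitrogen and the electrophilic carbonyl carbon would help only in part, and it thought that the hydroxyl group would steady the new tetrahedral centre somewhat.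

Where did it place the transition state? The forecaster reasoned that the product would be about as stable as the reactants, so it expected bond making and bond breaking to be evenly balanced. It expected a central saddle point. The breaking bond should then be strongly stretched, and the new bond to oxygen was expected to be still long.

What does the geometry of the saddle point look like? The calculation gives lengths of 1.50 Å for C8-N6 and 1.73 Å for O2-C5 and 1.71 Å for C5-N6 at the transition state.

How far has each bond come? For this question, by bond order is meant the Wiberg bond order in the IAO basis, by charge the IAO charge, at B3LYP-D3(BJ)/def2-SVP on the data set's geometries. The calculation gives a bond order of 0.86 for C8-N6 at the transition state, a bond order of 0.56 for O2-C5 and a bond order of 0.61 for C5-N6. For the carbonyl bond it gives a bond order of 1.07 for C8-O2. On the shares of change: C8-N6 has made 87% of its change in bond order, and O2-C5 has made 53% of its change in bond order. For the bond that breaks, C5-N6 has made 47% of its change in bond order. On average, the three forming and breaking bonds have made 62% of their change in bond order on average. Comparing the two new bonds, at the transition state, C8-N6 is further along than O2-C5.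

How high is the barrier? A word on the convention: what follows is electronic energy at B3LYP-D3/TZVP in the gas phase wherever nothing else is named, with each barrier counted from the separate reactants, each as the data set optimised it on its own. The energies are the RGD1 data set's own, at B3LYP-D3/TZVP; the set assigned the saddle point to this reaction with a trained classifier and reports no path followed from it at a DFT level; bond orders and charges are ours, at B3LYP-D3(BJ)/def2-SVP on the data set's geometries. The calculation gives a 57.7 kcal/mol barrier in electronic energy at B3LYP-D3/TZVP in the gas phase (above the separate reactants, each as the data set optimised it on its own). For the balance of the two sides it gives a reaction energy of 6.5 kcal/mol in electronic energy at B3LYP-D3/TZVP in the gas phase (between the molecules of the two sides, each as the data set optimised it on its own). At this level, the calculation puts the product higher, relative to the separate reactants, than the forecaster's guess of about equal stability. For the back reaction it gives a reverse barrier of 51.2 kcal/mol in electronic energy at B3LYP-D3/TZVP in the gas phase (above the product as the data set optimised it on its own).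

What became of each guess? On the barrier, the blind forecast of 52.0 kcal/mol for the barrier in electronic energy at B3LYP-D3/TZVP in the gas phase (above the separate reactants, each as the data set optimised it on its own) came out 5.7 kcal/mol too low. On the new bond to oxygen, the blind forecast of 2.05 Å for O2-C5 at the transition state came out 0.32 Å too long. On the breaking bond, the forecast of 1.95 Å for C5-N6 came out 0.24 Å too long. On the position of the saddle point, the blind forecast that the transition state would be central does not hold: the saddle point is late.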